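Start with what stays the same: every bond in these drawings survives the step, and each molecule ends in a form drawn just like the one it began in. You have `C=C[CH2:5][n:1]1c(=O)o[c:2](-[c:3]2c[nH]c3ccccc32)[c:6]1-[c:9]1[cH:4][nH]c2cccc[c:7]21`, compound P, and `CCCCN(CC)c1nc(C)[n:16][c:11]2c1n[cH:13][n:14]2-[c:10]1[c:15](Br)cc(OC)c[c:17]1[O:12]C`, compound Q. Geometries and energies come from OrbMol v2, a neural network potential. Each drawing labels the atoms you need, and the moving bond is named for each molecule. The step, each time, is a rotation about the bond between two aromatic rings, by way of the flat form. In both molecules a fused ring system sits at one end of the axis: an indole, held through its pyrrole part, in compound P, and a purine, held through its imidazole part, in compound Q. The other end differs. C6-C9 runs from carbon to carbon and its far end sits on an oxazolone ring, while N14-C10 runs from a ring nitrogen to carbon and its far end sits on a benzene ring.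

Take compound P first. What sits beside its axis? Around C6-C9 of compound P, C7 belongs to a fused ring, C4 bears a hydrogen, N1 bears a methylene carbon and C2 bears an aryl ring. That methylene carbon carries a vinyl group, and the aryl ring on C2 is a second indole, attached through C3. Which edges meet as the rings pass? At the top of the barrier N1 of compound P faces C4 and C2 faces C7. How far do the rings turn? The twist of one ring against the other of compound P goes from about 50° in the starting form to 2° at the top of the barrier and to about 55° in the final form. C2-C3 of compound P turns as well on the way. On the edge where N1 of compound P faces C4, the closest contact at the top of the barrier is H5···H4 at 2.03 Å. Now for the energy scale. Gas-phase electronic energy is meant, and barriers count from the first minimum. The path here makes a climb of 9.8 kcal/mol to the saddle point for compound P. One starting conformer of each molecule was followed. Counted from the start, the final form of compound P is 1.3 kcal/mol higher. The potential learned to reproduce ωB97M-V/def2-TZVPD energies and forces.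

Turn to the second drawing. Its pyrimidine ring carries a methyl group and an amino nitrogen bearing butyl and ethyl groups, and its benzene ring carries a further methoxy group opposite C10. What sits beside this axis? Of the four atoms beside the axis of compound Q, C15 bears a bromine, C17 bears a methoxy group, C11 belongs to a fused ring and C13 bears a hydrogen. Which atoms meet in the passage? At the top of the barrier C11 of compound Q faces C17 and C13 faces C15. And the turn? The angle between the two ring planes of compound Q moves from about 75° through 5° at the top of the barrier to about 70°. On the edge where C11 of compound Q faces C17, the closest contact at the top of the barrier is N16···O12 at 2.52 Å. The energy of this step comes next. The path passes through a saddle point 28.8 kcal/mol above the start for compound Q. The end of compound Q lies at 0.0 kcal/mol against the start, which counts as level. One saddle point was located for each molecule, and no further one was sought. Put the two climbs side by side. The barrier of compound Q is 19.0 kcal/mol higher than that of compound P. Now look back at the drawings: an oxazolone and an indole in one, a purine and a benzene ring in the other. These are different molecules, so a gap in barrier need not come from the axis alone.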